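`[CH2:5]1[CH2:3][CH:7]([CH2:6][CH2:1][CH2:4]1)[C@:2](O)(C1(SCCCS1)CCC#CCN(CC)CC)c1ccccc1`

The ring C7-C3-C5-C4-C1-C6 is the part that moves, and it is where I begin with your question about what flexes in this molecule: `[CH2:5]1[CH2:3][CH:7]([CH2:6][CH2:1][CH2:4]1)[C@:2](O)(C1(SCCCS1)CCC#CCN(CC)CC)c1ccccc1`. The motion is a cyclohexane ring passing out of its chair. Every atom of that ring is a saturated carbon, and C3, C5, C4, C1 and C6 each carry only hydrogens. The neural network potential OrbMol v2 provided the energies and coordinates. Now look at what sits on the ring. C7 is the only ring atom with a substituent, and that substituent is C2. C3 and C6 flank C7, and C4 lies across the ring from it.

C2 is a busy carbon. It holds a hydroxyl group and a phenyl ring, and it is bonded to a carbon of a saturated ring in which both sulfur atoms attach to that same carbon. This sulfur-bearing carbon also carries a chain that runs through a carbon-carbon triple bond and ends at a diethylamino group. All of this reaches the moving ring through the C7-C2 bond.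

The drawing leaves several things open, and I want you to ask them before reading on. Where does C2 stand on C7 at the start? What shape does the ring take at the end of the step? How much pucker does the ring carry along the way? How much energy does the step take, and where does it finish?

Here are the answers, beginning with the shape. The chair is the one in which C2 on C7 is equatorial. The ring starts as a chair and ends as a boat-like form. At the saddle point the total pucker of the ring comes to 0.58 Å; it is 0.58 Å in the chair and 0.72 Å in the boat-like form. Those three shapes mark the path, and the numbers behind them have a clear origin. The potential approximates ωB97M-V with def2-TZVPD. Now we can turn to the energies. Barriers start from the starting minimum, as gas-phase electronic energy, unless noted. Getting from the chair to the saddle point takes a barrier of 11.8 kcal/mol in electronic energy, alongside a free energy barrier of 12.1 kcal/mol at 298 K (Grimme's treatment of low modes). A single starting conformer lies behind the barrier. The step ends 6.9 kcal/mol above its start in electronic energy. That end point faces 4.9 kcal/mol in electronic energy for the reverse step. In free energy at 298 K, end minus start is 6.9 kcal/mol. This is the first leg of a ring inversion; the way on to the other chair was not computed.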